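Let us start with what the drawing of `C[C@:2]12O[C@H:8]1[C@H:1]2[CH:3]=O` shows us. C2 carries a methyl group and the ring oxygen, and it is bonded to both C8 and C1. C8 holds a hydrogen and the same oxygen. C1 holds a hydrogen and the formyl carbon C3. C2, C8 and C1 make a three-membered carbon ring, and C2, the oxygen and C8 make a second three-membered ring that shares the C2-C8 edge.

Now we look at the product, `C[C@:2]1([CH:3]=O)O[CH:8]=[CH:1]1`. The formyl group stands on C2 beside the methyl group. Going through the changes one by one: C2-C3 forms, C1-C3 breaks, C2-C8 breaks, and C8-C1 rises to a double bond. What remains is a four-membered ring of C2, the oxygen, C8 and C1. At the saddle point the reacting atoms C1, C2, C3 and C8 form a ring of four atoms.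

So we have a formyl group that passes from one carbon to its neighbour while the shared edge of the bicycle opens. How high is the barrier for that, and how does the number depend on the level at which we ask?

Before any energy goes on the board we fix the convention: the level is B3LYP-D3(BJ)/def2-SVP in the gas phase and the energies are given in electronic energy, unless something else is named; a barrier is counted from the minimum at the reactant end of the path.

For the climb to the saddle point of this formyl shift, the calculation finds a 47.6 kcal/mol barrier in electronic energy above the minimum at the reactant end of the path at B3LYP-D3(BJ)/def2-SVP in the gas phase. Across the whole step we have a reaction energy in electronic energy between the minima at the two ends of the path at B3LYP-D3(BJ)/def2-SVP in the gas phase that comes to -28.9 kcal/mol.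

Now we keep these structures as they are and put the same questions to the next name on our board. Here we get a 48.0 kcal/mol barrier in electronic energy above the minimum at the reactant end of the path at B3LYP/def2-SVP//B3LYP-D3(BJ)/def2-SVP in the gas phase. Set against the geometry's own level, going from B3LYP-D3(BJ)/def2-SVP to B3LYP/def2-SVP//B3LYP-D3(BJ)/def2-SVP, in electronic energy in the gas phase, moves the barrier, counted from the minimum at the reactant end of the path, by 0.5 kcal/mol, which counts as about the same. From reactant to product, we have a reaction energy in electronic energy between the minima at the two ends of the path at B3LYP/def2-SVP//B3LYP-D3(BJ)/def2-SVP in the gas phase that comes to -27.8 kcal/mol.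

Then comes the third level on our board. For the same saddle point it yields a 44.5 kcal/mol barrier in electronic energy above the minimum at the reactant end of the path at M06-2X/def2-TZVP//B3LYP-D3(BJ)/def2-SVP in the gas phase. For the step from end to end it returns a reaction energy in electronic energy between the minima at the two ends of the path at M06-2X/def2-TZVP//B3LYP-D3(BJ)/def2-SVP in the gas phase that comes to -24.7 kcal/mol. As for the shift, going from B3LYP-D3(BJ)/def2-SVP to M06-2X/def2-TZVP//B3LYP-D3(BJ)/def2-SVP, in electronic energy in the gas phase, lowers the barrier, counted from the minimum at the reactant end of the path, by 3.1 kcal/mol.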